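`COC(OC)[C@:9]1(C)[CH2:6][N:7]1[N:3]=O`

What does putting a dimethoxymethyl group in place of one methyl group on C9 do to the step that opens the ring and releases a three-atom fragment?

In the dimethoxymethyl member, `COC(OC)[C@:9]1(C)[CH2:6][N:7]1[N:3]=O>>COC(OC)[C:9](C)=[CH2:6].O=[N+:3]=[N-:7]`, C9-N7 and C6-N7 break, C9-C6 rises to a double bond and N7-N3 rises to a double bond. The methyl member, `C[C:9]1(C)[CH2:6][N:7]1[N:3]=O>>C[C:9](C)=[CH2:6].O=[N+:3]=[N-:7]`, has these same four changes. Each reactant holds a three-membered ring of two carbons and one nitrogen, and that nitrogen carries a further nitrogen with an oxygen on it. Each step ends in an alkene and a three-atom molecule.

The varied group stands directly on C9, a reacting atom: C9 loses its bond to N7, and its bond to C6 rises to a double bond. The two members differ at this one position. Four questions are open. How high is each barrier? Which ring bond has come further at each transition state? What charge does C9 carry there? Where does each step end?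

Unless something else is named, an energy here is an electronic energy at ωB97M-V/def2-TZVP on geometries from B3LYP-D3(BJ)/def2-SVP in the gas phase, and a barrier is counted from the reactant at its lowest located minimum. In the calculation, going from the methyl member to the dimethoxymethyl member raises the barrier in electronic energy above the reactant at its lowest located minimum at ωB97M-V/def2-TZVP//B3LYP-D3(BJ)/def2-SVP in the gas phase by 1.3 kcal/mol, from 24.9 kcal/mol to 26.2 kcal/mol.

Now to the transition states. Bond orders are Wiberg bond orders in the IAO basis and charges are IAO charges, at B3LYP-D3(BJ)/def2-SVP. The varied group sits on C9, and the ring bond to ask about is C9-N7, with C6-N7 as its partner. In the computed structures, at the transition state of the methyl member, C9-N7 is further along than C6-N7. Turning to the other member, at the transition state of the dimethoxymethyl member, C6-N7 is less advanced than C9-N7. As for the place on the path, the transition state is early in both members. For the remaining measures, the two members are about the same in the mean share of their change in bond order that the two breaking bonds have made, the charge on C6, the charge on N7 and the synchronicity, all at the transition state.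

What differs sits on the atom that carries the group: the charge on C9 at the transition state of the dimethoxymethyl member, 0.15 e, is more negative than that at the transition state of the methyl member, 0.19 e.

As for where the step ends, the reaction energy in electronic energy between the separate, relaxed molecules of the two sides at ωB97M-V/def2-TZVP//B3LYP-D3(BJ)/def2-SVP in the gas phase for the methyl member, -20.6 kcal/mol, and that for the dimethoxymethyl member, -21.4 kcal/mol, are about the same.

Finally, for the method that supplied the geometries, the barrier in electronic energy above the reactant at its lowest located minimum at B3LYP-D3(BJ)/def2-SVP in the gas phase for the methyl member, 21.8 kcal/mol, is lower than that for the dimethoxymethyl member, 23.8 kcal/mol.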